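`C=C[N:5]=[N+:8]=[N-:2].C[C:3]([N+](=O)[O-])=[CH2:4]`

Vinyl group on N5, methyl and nitro groups on C3: those are the substituents at the reacting atoms in this pair. The azide `C=C[N:5]=[N+:8]=[N-:2]` is a chain of three nitrogens. N5 is the end that carries the vinyl group, N8 is the middle atom with the formal plus charge, and N2 is the bare end with the formal minus charge. The other molecule, `C[C:3]([N+](=O)[O-])=[CH2:4]`, is a propene with a nitro group on its middle carbon. That carbon is C3, which also carries the methyl group and is double-bonded to C4. C4 is a methylene end with just its two hydrogens. So each molecule brings one substituted reacting atom, N5 and C3, and one unsubstituted reacting atom, N2 and C4.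

The whole reaction as drawn: `C=C[N:5]=[N+:8]=[N-:2].C[C:3]([N+](=O)[O-])=[CH2:4]>>C=C[N:5]1[N:8]=[N:2][CH2:4][C@@:3]1(C)[N+](=O)[O-]`. N5-C3 forms, joining the two substituted ends, and N2-C4 forms, joining the two unsubstituted ends. N5-N8 drops to a single bond, and C3-C4 drops to a single bond.

The product, `C=C[N:5]1[N:8]=[N:2][CH2:4][C@@:3]1(C)[N+](=O)[O-]`, has a five-membered ring: N5, N8, N2, C4 and C3, then back to N5. It is a triazoline, with N8 and N2 carrying the ring's one double bond. The vinyl group stays on N5, its carbon-carbon double bond still drawn, and N5 is now a ring nitrogen bonded to N8, C3 and the vinyl carbon. C3 now holds the methyl group, the nitro group, N5 and C4. Those are four different neighbours, so C3 is a stereocentre, drawn with one configuration. C4 is a ring methylene between C3 and N2. The nitro group keeps its drawn charges, and these are the only formal charges left in the product.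

This reaction's class has a card, which rests on 47 reactions of our own computing; each is, as drawn, a 1,3-dipolar cycloaddition of an azide to an alkene, and has a path that joins its two ends; all of them are computed here along the path that bonds the substituted carbon of the alkene to the substituted nitrogen of the azide, and pair an azide with a 1,1-disubstituted alkene. A barrier counts from the separated molecules; all energies are electronic, at ωB97M-V/def2-TZVP//B3LYP-D3(BJ)/def2-SVP in the gas phase. The card's barriers have a median of 18.1 kcal/mol; eight of ten lie between 16.1 kcal/mol and 21.1 kcal/mol. Tried on its own members, each left out in turn, the median of the others misses the calculated barrier by 2.1 kcal/mol on the mean; 57% of these estimates lie within two kcal/mol. Left out in its turn, this reaction is given 18.1 kcal/mol. The calculation gives a barrier of 18.6 kcal/mol. That lies inside the span of the card's middle eight tenths. At 0.5 kcal/mol too low, the estimate's miss is smaller than the card's mean error of 2.1 kcal/mol. At the saddle point, N5-C3: between 2.15 Å and 2.27 Å in eight of ten of the card's reactions, 2.20 Å by the card's estimate, 2.17 Å in the calculation; N2-C4: between 1.99 Å and 2.12 Å in eight of ten of the card's reactions, 2.06 Å by the card's estimate, 2.03 Å in the calculation. The saddle point is early, judged by how far the bond changes have come.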